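Read off the drawing, an amino group and a methyl group sit on one end of a carbon-carbon double bond, and a ketone carbonyl bearing a carboxylic acid group sits next to the other end: `C/[C:2](N)=[CH:1]\[C:5](=[O:8])[C:3](=O)O>>C[C:2](N)([C:3](=O)O)[CH:1]=[C:5]=[O:8]`. Sorted by what happens to the bonds, this step stands with steps that start from one molecule, from two public data sets, recomputed at one level, in which likewise a carbon-carbon bond forms, a carbon-carbon bond breaks, a carbon-carbon single bond becomes a double bond and a carbon-carbon double bond becomes a single bond. In the steps of one class the same bonds change and the same ones share an atom; the members have at most 10 non-hydrogen atoms. The reactant is an enamine and also a keto acid. C2 carries the amino group and the methyl group and is double-bonded to C1. C1 carries one hydrogen and is joined by a single bond to C5. C5 is the ketone carbon, double-bonded to O8, and it carries C3, the carbon of the carboxylic acid group. Between the two drawings the carboxylic acid group has changed its carbon partner: C3-C5 breaks, and the new bond C3-C2 forms. C2-C1 drops to a single bond, and C5-C1 rises to a double bond. At the saddle point four of the labelled atoms form a ring, and the fifth lies outside it. The product is a ketene: C5 now bears only C1 and O8, each by a double bond, and C2 now bears the carboxylic acid group beside its amino and methyl groups, with C1 on a single bond. The two barriers told here count from the minimum at the reactant end of the path; in this class one molecule passes through the saddle point; all at B3LYP-D3(BJ)/def2-SVP, geometries and harmonic frequencies too, as an ideal gas at 298.15 K and 1 atm. A free energy of activation holds more than the electronic barrier: the changes in zero-point energy and thermal enthalpy, and the entropy change times minus the temperature. This step has an electronic barrier of 58.5 kcal/mol; in free energy it stands at 57.0 kcal/mol: a correction of -1.5 kcal/mol. In the 812 steps counted for this class the median correction is -2.1 kcal/mol, four in five from -3.8 kcal/mol to -0.1 kcal/mol; this step's correction lies inside that range. For a further step of the class: its electronic barrier less 2.1 kcal/mol, margin 2.0 kcal/mol: enough in at least four of five counted steps. The rule's answer for this step is 56.4 kcal/mol, the calculated barrier 57.0 kcal/mol; they part by 0.6 kcal/mol: inside the margin.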